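Read the drawing before anything else: `Cl[C:7]#[N+:2][O-:5].c1csc([CH:8]=[O:6])c1>>Cl[C:7]1=[N:2][O:5][C@@H:8](c2cccs2)[O:6]1`. Chlorine sits directly on C7, and C7 is triple-bonded to N2, which carries O5 with its negative charge. In the other partner C8 is the carbonyl carbon, double-bonded to O6, and it bears one hydrogen and a thiophene ring. Two bonds form, C7-O6 and O5-C8, and they close a ring through C7, N2, O5, C8 and O6. O6-C8 drops to a single bond. C7-N2 is drawn triple on the left and double on the right. Chlorine stays on C7 in the product, and the thiophene ring stays on C8.

The step drawn here, read from left to right, is a 1,3-dipolar cycloaddition of a nitrile oxide to a carbonyl group.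

What I want to pin down for later: how high is this barrier, and in which kind of energy? How far does the number move from one kind to the next? From where does the count start?

Ground rules for the numbers: here the level is ωB97M-V/def2-TZVP//B3LYP-D3(BJ)/def2-SVP in the gas phase, energies are told in electronic energy and a barrier is measured from the separated molecules, save where something else is named. On those terms the reference figure is an 11.4 kcal/mol barrier at ωB97M-V/def2-TZVP//B3LYP-D3(BJ)/def2-SVP in the gas phase, in electronic energy, above the separated molecules.

Now up the ladder of energies, with the same saddle point every time. Next comes a 12.2 kcal/mol barrier at ωB97M-V/def2-TZVP//B3LYP-D3(BJ)/def2-SVP in the gas phase, in electronic energy with zero-point energy, above the separated molecules. At B3LYP-D3(BJ)/def2-SVP in the gas phase, electronic energy with zero-point energy in place of electronic energy moves the barrier, counted from the separated molecules, by 0.8 kcal/mol: the two values count as about the same.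

The enthalpy of activation is the heat content of the saddle point minus that of the starting molecules, with the vibrational and thermal terms included. For this step the calculation has an 11.2 kcal/mol barrier at ωB97M-V/def2-TZVP//B3LYP-D3(BJ)/def2-SVP in the gas phase, in enthalpy, above the separated molecules. At B3LYP-D3(BJ)/def2-SVP in the gas phase, enthalpy in place of electronic energy moves the barrier, counted from the separated molecules, by 0.2 kcal/mol: the two values count as about the same.

Free energy is the next entry, with a 25.4 kcal/mol barrier at ωB97M-V/def2-TZVP//B3LYP-D3(BJ)/def2-SVP in the gas phase, in free energy (harmonic, 1 atm), above the separated molecules. At B3LYP-D3(BJ)/def2-SVP in the gas phase, free energy (harmonic, 1 atm) in place of electronic energy raises the barrier, counted from the separated molecules, by 14.0 kcal/mol. The low modes after Grimme give a 25.0 kcal/mol barrier at ωB97M-V/def2-TZVP//B3LYP-D3(BJ)/def2-SVP in the gas phase, in free energy (low modes after Grimme, 1 atm), above the separated molecules. A change of standard state gives a 23.5 kcal/mol barrier at ωB97M-V/def2-TZVP//B3LYP-D3(BJ)/def2-SVP in the gas phase, in free energy (harmonic, 1 M), above the separated molecules. Both changes at once give a 23.1 kcal/mol barrier at ωB97M-V/def2-TZVP//B3LYP-D3(BJ)/def2-SVP in the gas phase, in free energy (low modes after Grimme, 1 M), above the separated molecules.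

So far every count began at the separated molecules. The two partners also form a complex, which is a second place to start from. That start gives a 15.0 kcal/mol barrier at ωB97M-V/def2-TZVP//B3LYP-D3(BJ)/def2-SVP in the gas phase, in electronic energy, above the complex of the two partners. The free-energy version is an 18.0 kcal/mol barrier at ωB97M-V/def2-TZVP//B3LYP-D3(BJ)/def2-SVP in the gas phase, in free energy (harmonic, 1 atm), above the complex of the two partners.

How far apart do the two zeros lie at the level of the geometries? Counted from the complex of the two partners the barrier in electronic energy at B3LYP-D3(BJ)/def2-SVP in the gas phase is 5.4 kcal/mol higher than counted from the separated molecules. Keep basis-set superposition in mind: with a double-zeta basis, partners that sit close use each other's basis functions, so the complex and the saddle point both come out a few kcal/mol too low relative to the separated molecules.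

Last question: where does the step lead? The step shows a reaction energy of -27.0 kcal/mol at B3LYP-D3(BJ)/def2-SVP in the gas phase, in electronic energy, between the minima at the two ends of the path. The step has a reaction energy of -38.9 kcal/mol at ωB97M-V/def2-TZVP//B3LYP-D3(BJ)/def2-SVP in the gas phase, in electronic energy, between the minima at the two ends of the path.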